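In `c1ccc(O/[CH:3]=[CH:8]/[CH:5]=[CH2:2])cc1.CC(=O)[C:4]#[CH:9]>>CC(=O)[C:4]1=[CH:9][C@H:3](Oc2ccccc2)[CH:8]=[CH:5][CH2:2]1`, the phenoxy group stands on C3, one end of the diene chain C3, C8, C5, C2, and the other end, C2, is a methylene end. The acetyl group stands on C4 of the alkyne, and the other alkyne carbon, C9, carries a hydrogen. Two bonds are drawn as new: C2-C4 forms and C3-C9 forms, so a ring closes. C5-C8 rises to a double bond, while C2-C5 and C8-C3 each drop to a single bond. C4-C9 is drawn as a double bond on the product side.

As drawn, from left to right, this step is a Diels-Alder reaction with an alkyne as the dienophile. Turning an acyl group about its bond to the alkyne carbon can give more than one saddle point, and only one of them is given here, so its barrier is not shown to be the lowest; in a check of twelve reactions of ester and ketone alkynes (b3lyp-d3bj with def2-svp, three starts each, one group turned) two or three were found, the next about as high as the lowest on ten.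

Two questions stand open for the saddle point that is given. How high is the barrier, and how far does that number differ from level to level? The saddle point and the minima on both sides were optimised at B3LYP-D3(BJ)/def2-SVP, and each other level named here is a single point on those structures. At the saddle point the reacting atoms form a ring of six atoms. Unless something else is named, an energy here is an electronic energy at B3LYP-D3(BJ)/def2-SVP in the gas phase and a barrier is counted from the separated molecules.

The geometry's own level supplies the starting number, a barrier that comes to 10.8 kcal/mol in electronic energy above the separated molecules at B3LYP-D3(BJ)/def2-SVP in the gas phase. For the two sides of the equation it has a -67.0 kcal/mol reaction energy in electronic energy between the separate, relaxed molecules of the two sides at B3LYP-D3(BJ)/def2-SVP in the gas phase.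

What does another functional give on these structures? The next name is M06-2X/6-31G(d), which has a barrier that comes to 13.4 kcal/mol in electronic energy above the separated molecules at M06-2X/6-31G(d)//B3LYP-D3(BJ)/def2-SVP in the gas phase. The two sides of the equation are separated by a -69.6 kcal/mol reaction energy in electronic energy between the separate, relaxed molecules of the two sides at M06-2X/6-31G(d)//B3LYP-D3(BJ)/def2-SVP in the gas phase. Placed beside the starting number, the shift reads as a clause of its own: set against B3LYP-D3(BJ)/def2-SVP, M06-2X/6-31G(d)//B3LYP-D3(BJ)/def2-SVP raises the barrier, counted from the separated molecules, by 2.6 kcal/mol; both barriers are in electronic energy in the gas phase.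

The same functional with the other basis set is M06-2X/def2-TZVP. Its entry for the saddle point is a barrier that comes to 16.2 kcal/mol in electronic energy above the separated molecules at M06-2X/def2-TZVP//B3LYP-D3(BJ)/def2-SVP in the gas phase, and its entry for the two sides is a -62.9 kcal/mol reaction energy in electronic energy between the separate, relaxed molecules of the two sides at M06-2X/def2-TZVP//B3LYP-D3(BJ)/def2-SVP in the gas phase. How far does this stand from the geometry's own level? Set against B3LYP-D3(BJ)/def2-SVP, M06-2X/def2-TZVP//B3LYP-D3(BJ)/def2-SVP raises the barrier, counted from the separated molecules, by 5.4 kcal/mol; both barriers are in electronic energy in the gas phase.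

Two other functionals share that basis set. The first of them, ωB97M-V/def2-TZVP, comes with a barrier that comes to 16.8 kcal/mol in electronic energy above the separated molecules at ωB97M-V/def2-TZVP//B3LYP-D3(BJ)/def2-SVP in the gas phase. The two sides of the equation then stand apart by a -65.8 kcal/mol reaction energy in electronic energy between the separate, relaxed molecules of the two sides at ωB97M-V/def2-TZVP//B3LYP-D3(BJ)/def2-SVP in the gas phase. Its shift is this: set against B3LYP-D3(BJ)/def2-SVP, ωB97M-V/def2-TZVP//B3LYP-D3(BJ)/def2-SVP raises the barrier, counted from the separated molecules, by 6.0 kcal/mol; both barriers are in electronic energy in the gas phase.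

The second, ωB97X-D/def2-TZVP, comes with a barrier that comes to 17.8 kcal/mol in electronic energy above the separated molecules at ωB97X-D/def2-TZVP//B3LYP-D3(BJ)/def2-SVP in the gas phase. For the two sides it has a -65.6 kcal/mol reaction energy in electronic energy between the separate, relaxed molecules of the two sides at ωB97X-D/def2-TZVP//B3LYP-D3(BJ)/def2-SVP in the gas phase. The last shift belongs to the same saddle point: set against B3LYP-D3(BJ)/def2-SVP, ωB97X-D/def2-TZVP//B3LYP-D3(BJ)/def2-SVP raises the barrier, counted from the separated molecules, by 7.0 kcal/mol; both barriers are in electronic energy in the gas phase.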